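`CC(C)/[CH:8]=[S+:2]/[O-:7].CC(C)(C)[C:5]#[CH:9]`

The bonds to find are those made and broken among C8, S2, O7, C5 and C9, and you read them off the reaction as drawn: `CC(C)/[CH:8]=[S+:2]/[O-:7].CC(C)(C)[C:5]#[CH:9]>>CC(C)[C@H:8]1[S:2][O:7][CH:9]=[C:5]1C(C)(C)C`. As drawn, from left to right, this step is a 1,3-dipolar cycloaddition of a sulfine (a thiocarbonyl oxide) to an alkyne.

What are the two molecules? The sulfine is a chain of three heavy atoms, C8, S2 and O7. C8 is double-bonded to S2, and S2 is single-bonded to O7, with a formal plus charge on S2 and a formal minus charge on O7. C8 carries one hydrogen and an isopropyl group. S2 and O7 carry no substituent. In the alkyne, a triple bond joins C5 and C9. C5 carries the tert-butyl group. C9 carries one hydrogen and is the terminal carbon of the alkyne.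

Which bonds form? There are two. C8-C5 joins the carbon of the sulfine to the alkyne carbon with the tert-butyl group. O7-C9 joins the oxygen of the sulfine to the terminal alkyne carbon. You can see the pairing in the labels: the carbon with the isopropyl group meets the carbon with the tert-butyl group.

Which drawn bonds change their order? C8-S2 drops to a single bond. C5-C9 drops to a double bond.

Does anything break apart? In the drawing, no: S2 stays attached to both C8 and O7, and C5 stays attached to C9.

What is new in the product? It has a five-membered ring of C8, S2, O7, C9 and C5, and neither S2 nor O7 has a formal charge. C8 now bears its hydrogen, its isopropyl group and the new link to C5, and it is drawn as a stereocentre.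

Both barriers count from the separated molecules, at B3LYP-D3(BJ)/def2-SVP, with geometries and harmonic frequencies of that level, as ideal gases at 298.15 K and 1 atm each; in this class two molecules meet at the saddle point. The Gibbs free energy of activation is the electronic barrier plus the changes in zero-point energy and thermal enthalpy, plus the entropy term, which is minus the temperature times the change in entropy. This reaction's barrier: 14.9 kcal/mol in electronic energy, 28.8 kcal/mol in free energy; the correction is +13.9 kcal/mol. The entropy term alone comes to +13.3 kcal/mol: at the saddle point two molecules move as one unit, and free motion has turned into vibration. In the 615 reactions counted for this class the median correction is +13.8 kcal/mol, four in five from +12.6 kcal/mol to +15.3 kcal/mol; here it lies inside that range. Among these reactions a correction of +13.8 kcal/mol brought the electronic barrier to the one in free energy, within a margin of 1.5 kcal/mol, in at least four cases in five. 14.9 kcal/mol plus 13.8 kcal/mol makes 28.7 kcal/mol; computed: 28.8 kcal/mol; the gap, 0.1 kcal/mol, lies inside the margin. Oxidised sulfur needs a larger basis than def2-SVP. This step's electronic barrier is better taken from ωB97M-V/def2-TZVP, which on the same geometries gives 25.9 kcal/mol.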